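`CO[C:2]1=[CH:6][C@:10]2(C)[CH:8]=[CH:5][C@H:9]1[O:4][C:1]2=O`

In the step as drawn, a methyl group sits on the bridgehead carbon C10, and a methoxy group sits on C2, next to the other bridgehead carbon, C9: `CO[C:2]1=[CH:6][C@:10]2(C)[CH:8]=[CH:5][C@H:9]1[O:4][C:1]2=O>>CO[c:2]1[cH:9][cH:5][cH:8][c:10](C)[cH:6]1.O=[C:1]=[O:4]`. The step drawn here, read from left to right, is a retro-Diels-Alder loss of carbon dioxide from the bicyclic adduct of a 2-pyrone and an alkyne. The reactant side holds a single molecule, `CO[C:2]1=[CH:6][C@:10]2(C)[CH:8]=[CH:5][C@H:9]1[O:4][C:1]2=O`. Its bridgeheads C10 and C9 are linked by three bridges: one through the C6-C2 double bond, one through the C8-C5 double bond, and a lactone bridge through C1 and O4. C1 is the carbonyl carbon of the lactone and O4 is its ring oxygen. C10 carries no hydrogen, and C9 carries one. The product side holds two molecules: `CO[c:2]1[cH:9][cH:5][cH:8][c:10](C)[cH:6]1`, a benzene ring with its methoxy and methyl groups meta to each other, and carbon dioxide, `O=[C:1]=[O:4]`. C10-C1 and C9-O4 break, each bridgehead giving up its bond to the lactone bridge. Every bond on the product side joins atoms that are already bonded in the reactant. O4-C1 rises to a double bond, and C1, O4 and the carbonyl oxygen make up the carbon dioxide. C10-C8, C10-C6, C5-C9 and C9-C2, drawn single in the reactant, gain double-bond character in the benzene ring. C8-C5 and C6-C2, drawn double in the reactant, are bonds of that same ring. Everything here is at B3LYP-D3(BJ)/def2-SVP in the gas phase, the geometries and harmonic frequencies too; in this class one molecule becomes two; both reaction energies are differences between the separate, relaxed molecules of the two sides, product side less reactant side. In electronic energy the reaction energy is -46.2 kcal/mol, with zero-point energy -48.5 kcal/mol: this step's correction comes to -2.3 kcal/mol. The correction is a change in zero-point energy, the energy that every vibration keeps even at absolute zero: two molecules made from one have fewer vibrations together than the one had. Across all classes, over 8,144 computed steps in which one molecule becomes two (none larger than 24 non-hydrogen atoms), the median of the corrections is -3.8 kcal/mol and four in five fall between -5.0 kcal/mol and -2.4 kcal/mol; without a class to go by, the estimate is the electronic reaction energy less 3.8 kcal/mol, give or take 1.4 kcal/mol. In this class by itself 367 steps are counted: a median correction of -2.1 kcal/mol, with four in five from -2.4 kcal/mol to -1.6 kcal/mol; the step told here stands inside that range. The class's rule gives a further step's reaction energy with zero-point energy as its electronic reaction energy less 2.1 kcal/mol, give or take 0.5 kcal/mol, as far as that range reaches from the median; both margins are on the correction between the two kinds of energy, neither on the level's own error. On this step the coarser rule gives -50.0 kcal/mol against -48.5 kcal/mol computed: 1.5 kcal/mol apart, outside the coarser rule's margin of 1.4 kcal/mol. The class's rule yields -46.2 kcal/mol less 2.1 kcal/mol, that is -48.3 kcal/mol, and leaves 0.2 kcal/mol to the computed -48.5 kcal/mol: inside the class's margin of 0.5 kcal/mol; here the class's rule comes nearer.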